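Look at the groups on the reacting atoms in `C=[C:6](N)[CH2:1][C:9](C)(N)[O:8]C>>C[C:9](N)=[CH2:1].C=[C:6](N)[O:8]C`: C9 bears a methyl group, an amino group and the methoxy oxygen O8, and its neighbour C1 is a methylene carbon joined to C6, which bears an amino group and a methylene end. The steps classed with this one are steps that start from one molecule, taken from two public data sets and computed anew; they share one pattern of bonds with it: a carbon-oxygen bond forms, a carbon-carbon bond breaks, a carbon-oxygen bond breaks and a carbon-carbon single bond becomes a double bond. The sorting looks at the changing bonds and at which of them share an atom, at nothing beyond in the molecule; the members hold up to 10 non-hydrogen atoms.

What is the reactant, then? It is one open-chain molecule: a carbon-carbon double bond at C6, the methylene carbon C1 as the link, and at the far end C9, a carbon that holds both a nitrogen and an oxygen. Which bonds change? C1-C6 breaks, and C9-O8 breaks as well. C6-O8 forms, and C9-C1 rises to a double bond. Where do the reacting atoms meet? At the saddle point, C1, C6, O8 and C9 form a ring of four atoms. And what is new in the products? There are two molecules now: one has a double bond between C9 and C1, with the methyl and amino groups on C9; the other has the methoxy group on C6, beside its amino group and methylene end.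

In this class one molecule passes through the saddle point; level, geometries and harmonic frequencies: B3LYP-D3(BJ)/def2-SVP, gas phase; both barriers count from the minimum at the reactant end of the path. At absolute zero the vibrations still hold energy, the zero-point energy; its change up to the saddle point corrects the electronic barrier. This step's barrier: 67.1 kcal/mol in electronic energy, 63.6 kcal/mol with zero-point energy; the correction is -3.5 kcal/mol. 325 steps of the class are counted: their median correction is -3.1 kcal/mol, and four of five run from -4.3 kcal/mol to -2.0 kcal/mol; this step's correction lies inside that range. An estimate for a further step of the class: its electronic barrier with 3.1 kcal/mol taken off, give or take 1.2 kcal/mol; at least four counted steps in five bear that out. Checked on this step itself: 64.0 kcal/mol from the rule, 63.6 kcal/mol from the calculation, a distance of 0.4 kcal/mol, inside the margin.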